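Which bonds have to be made and broken in `CC(C)/[CH:9]=[S+:4]/[O-:8].c1csc([CH:7]=[CH2:1])n1>>CC(C)[C@H:9]1[S:4][O:8][C@@H:7](c2nccs2)[CH2:1]1`? The step drawn here, read from left to right, is a 1,3-dipolar cycloaddition of a sulfine (a thiocarbonyl oxide) to an alkene. Two bonds form, C9-C1 and O8-C7, and you can find each by reading the labels across the arrow. C9-S4 drops to a single bond, and C1-C7 drops to a single bond. As drawn, nothing breaks outright.

What are you looking at on the left of the arrow? One molecule is the sulfine `CC(C)/[CH:9]=[S+:4]/[O-:8]`. Its C9 carries one hydrogen and an isopropyl group and is double-bonded to S4. S4 bears a formal positive charge and is bonded to O8, which bears a formal negative charge. The chain C9, S4, O8 therefore has C9 and O8 as its two ends. The other molecule is the alkene `[CH2:1]=[CH:7]c1nccs1`. Its C1 is a methylene end with two hydrogens. Its C7 carries one hydrogen and a thiazole ring, attached through the ring carbon that lies between the ring's sulfur and nitrogen.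

Which alkene carbon meets which end of the chain? C1 meets C9, and C7 meets O8. And what is new on the right of the arrow? The product has a five-membered ring of C9, S4, O8, C7 and C1, and it carries no formal charges. C9 bears the isopropyl group, C7 bears the thiazole ring, and each of these two carbons is drawn with a defined configuration. At the saddle point the reacting atoms form a ring of five atoms, and the calculation has this transition state as endo.

Gas phase, electronic energies, barriers from the complex of the two partners; the geometries come from B3LYP-D3(BJ)/def2-SVP. The two molecules first bind to a complex that lies 8.4 kcal/mol below them at B3LYP-D3(BJ)/def2-SVP; from the separated molecules the saddle point stands at 1.2 kcal/mol: the barriers here count from the complex, where the climb starts. The depth of the complex is no sharp number here: in a double-zeta basis close partners borrow each other's basis functions, and that lowers both the complex and the transition state by a few kcal/mol against the separated molecules. At B3LYP-D3(BJ)/def2-SVP this step's barrier is 9.6 kcal/mol, at B3LYP-D3(BJ)/def2-TZVP 15.0 kcal/mol: a move by +5.4 kcal/mol. In its class, 450 steps computed alike, the same change comes to +5.7 kcal/mol in the median and to between +4.5 kcal/mol and +6.9 kcal/mol in eight of ten: this step lies inside that span. A next step of this class computed alike: its barrier at B3LYP-D3(BJ)/def2-SVP plus the class's median, give or take 1.2 kcal/mol, is what to expect at B3LYP-D3(BJ)/def2-TZVP: it held in eight of ten or more of these steps. For this step the sum is 15.3 kcal/mol and the barrier at B3LYP-D3(BJ)/def2-TZVP 15.0 kcal/mol: 0.3 kcal/mol apart, within the allowance; with nothing added the two barriers lie 5.4 kcal/mol apart; this step is itself among the 450 steps counted.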